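Let us put both molecules on the board, `[CH2:4]=[C:6]([CH2:9][Se@@:2](C)=[O:8])[Si](C)(C)C` and `[CH2:4]=[C:6]([CH2:9][Se@:2](C)=[O:8])c1ccncc1`. In each, Se2 carries a methyl group and O8, and it is bonded to C9. C9 is bonded to C6, and C6 is joined by its double bond to the methylene end C4. On C6 sits the one group that varies: trimethylsilyl in one member, 4-pyridyl in the other. C6 forms no new bond and breaks none, but both of its neighbours, C4 and C9, do. Following the arrows, C4-O8 forms, C9-Se2 breaks, C6-C9 rises to a double bond, C4-C6 drops to a single bond and Se2-O8 drops to a single bond. The atoms C4, C6, C9, Se2 and O8 make up the ring of five at the transition state.

How far does a group on C6 reach into this step? Before any number, we recall what a forecaster reasoned from the structures alone. The forecaster pictured a developing allylic system spread over C4, C6 and C9. It expected the flat 4-pyridyl ring to stabilise the partial charge and radical character there. It also expected that ring to leave O8 an open approach to C4. The trimethylsilyl group was thought to conjugate only weakly and to press on the selenium methyl and the incoming oxygen. The forecaster expected the 4-pyridyl member to have the lower barrier. The forecaster reasoned that a group one atom removed from the reacting centres would have a restrained effect on the two barriers.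

What follows is electronic energy at ωB97M-V/def2-TZVP on geometries from B3LYP-D3(BJ)/def2-SVP in the gas phase wherever nothing else is named, with each barrier counted from the reactant at its lowest located minimum. On the direction of the effect, the blind forecast that the 4-pyridyl member would have the lower barrier holds: the barrier in electronic energy above the reactant at its lowest located minimum at ωB97M-V/def2-TZVP//B3LYP-D3(BJ)/def2-SVP in the gas phase for the 4-pyridyl member, 16.7 kcal/mol, is lower than that for the trimethylsilyl member, 19.0 kcal/mol. The blind forecast of 2.0 kcal/mol for the gap by which the 4-pyridyl member would lie below the other, both barriers taken in electronic energy above the reactant at its lowest located minimum at ωB97M-V/def2-TZVP//B3LYP-D3(BJ)/def2-SVP in the gas phase, came out 0.3 kcal/mol too small, which counts as a hit. Read from one member to the other, the barrier in electronic energy above the reactant at its lowest located minimum at ωB97M-V/def2-TZVP//B3LYP-D3(BJ)/def2-SVP in the gas phase of the trimethylsilyl member lies 2.3 kcal/mol above that of the 4-pyridyl member.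

Now we stand at each transition state and take the bonds one at a time. The group on C6 neighbours C4, where the new bond closes on O8. C4-O8 at the transition state of the trimethylsilyl member, 2.12 Å, is longer than that bond at the transition state of the 4-pyridyl member, 2.08 Å. The other neighbour of C6 is C9, and we read the breaking bond in both saddle points, with C9-Se2 measuring 2.48 Å at the transition state of the trimethylsilyl member and C9-Se2 measuring 2.45 Å at the transition state of the 4-pyridyl member.

How far have the two bonds come? By bond order is meant the Wiberg bond order in the IAO basis, at B3LYP-D3(BJ)/def2-SVP. The two members are about the same in the mean share of their change in bond order that the two forming and breaking bonds have made and the synchronicity, all at the transition state.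

Then we walk on to where the step ends, at `C=C(CO[Se]C)[Si](C)(C)C` and `C=C(CO[Se]C)c1ccncc1`, and there the reaction energy in electronic energy between the separate, relaxed molecules of the two sides at ωB97M-V/def2-TZVP//B3LYP-D3(BJ)/def2-SVP in the gas phase for the trimethylsilyl member, -12.8 kcal/mol, is higher than that for the 4-pyridyl member, -14.1 kcal/mol.

Finally the barriers come back once more on the board: the barrier in electronic energy above the reactant at its lowest located minimum at B3LYP-D3(BJ)/def2-SVP in the gas phase for the trimethylsilyl member, 13.0 kcal/mol, is higher than that for the 4-pyridyl member, 10.0 kcal/mol.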